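The forecaster could see the two drawn molecules, the bicyclic product, the list of bonds that change, and the level and medium asked for; it could see no energy, no length and no bond order. What the drawings show is quickly read. Partner A is `CC(=O)N[c:9]1[cH:3][cH:2][cH:6]o1`, which bears C2, C3, C6 and C9, and partner B is `[CH2:4]=[CH:7]C(N)=O`, which bears C4 and C7. The whole step is `CC(=O)N[c:9]1o[cH:6][cH:2][cH:3]1.NC(=O)[CH:7]=[CH2:4]>>CC(=O)N[C@:9]12O[C@H:6]([CH:2]=[CH:3]1)[CH2:4][C@H:7]2C(N)=O`. In partner A the acetamido nitrogen stands on C9, next to the ring oxygen, and C6 is the carbon on the other side of that oxygen. In partner B the carbamoyl group stands on C7, and C4 is the methylene end. Two bonds form, C9-C7 and C6-C4. The ring oxygen then bridges C9 and C6 in the product. Within the former furan ring C3-C2 rises to a double bond, while C9-C3 and C2-C6 drop to single bonds, as does C4-C7 of partner B. The reacting atoms make a ring of six atoms at the saddle point, in the exo arrangement with partner B s-cis.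

From these structures the forecaster reasoned that the acetamido nitrogen pushes electron density into the ring and gathers it at C6. It reasoned likewise that the carbonyl group on C7 leaves C4 as the site of partner B most in need of electrons. The strongest contact was therefore expected between C6 and C4, and the bond between the two substituted carbons was expected to stay long. For the barrier the forecaster argued that the two substituents reinforce each other, so that the cost should come out below that of an unsubstituted furan. The forecaster thought that the loss of the furan's cyclic stabilisation would still have to be paid. It reasoned further that the energy released would be limited, since that stabilisation is given up in a bicyclic product. The transition state was accordingly expected to be central.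

The geometry comes first. The optimised saddle point has C9-C7 at 2.62 Å at the transition state. The forecast of 2.60 Å for C9-C7 was 0.02 Å too short, which counts as a hit. The other new bond stands differently, with C6-C4 at 1.86 Å. On this contact, the forecast of 2.12 Å for C6-C4 was 0.26 Å too long. The vibration that carries the system over the saddle point is a single imaginary frequency of 392i cm-1, and within it C6-C4 makes up 89% of the stretching of the two forming bonds in the imaginary mode.

How far each bond has come is a question for the bond orders; the charges are IAO charges and the bond orders are of Wiberg's kind, in the IAO basis, at B3LYP-D3(BJ)/def2-SVP. By this count C9-C7 stands at 18% of its change in bond order at the transition state, while C6-C4 stands at 62% of its change in bond order. For the pair, on average the two forming bonds stand at 40% of their change in bond order. As to where the saddle point lies on the way to the product, the blind forecast that the transition state would be central does not hold: the transition state is early.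

Electron flow can be followed in the same analysis: partner A has given up 0.26 e of charge at the transition state. The frontier orbitals give the direction of it, because the gap from the HOMO of partner A to the LUMO of partner B at B3LYP-D3(BJ)/def2-SVP, 4.6 eV, is smaller than the gap from the HOMO of partner B to the LUMO of partner A at B3LYP-D3(BJ)/def2-SVP, 6.7 eV.

The energies remain, and they need a convention: the level is ωB97M-V/def2-TZVP//B3LYP-D3(BJ)/def2-SVP in the gas phase and the energies are given in electronic energy, unless something else is named; a barrier is counted from the separated molecules. At the level of the geometry the barrier can be taken apart, and the 19.0 kcal/mol of electronic energy to distort partner A, the 15.2 kcal/mol of electronic energy to distort partner B and the electronic interaction energy of -27.2 kcal/mol between them add up to the barrier of 7.0 kcal/mol in electronic energy above the separated molecules at B3LYP-D3(BJ)/def2-SVP in the gas phase. The product side is described by a reaction energy of -19.7 kcal/mol in electronic energy between the separate, relaxed molecules of the two sides at ωB97M-V/def2-TZVP//B3LYP-D3(BJ)/def2-SVP in the gas phase. The height of the saddle point itself is obtained as a barrier of 12.3 kcal/mol in electronic energy above the separated molecules at ωB97M-V/def2-TZVP//B3LYP-D3(BJ)/def2-SVP in the gas phase. The blind forecast of 16.0 kcal/mol for the barrier in electronic energy above the separated molecules at ωB97M-V/def2-TZVP//B3LYP-D3(BJ)/def2-SVP in the gas phase was 3.7 kcal/mol too high.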